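The reaction as drawn is `C[O:4][C:2][CH2:7]C1CCC1>>C[O:4]/[CH:2]=[CH:7]\C1CCC1`. A methoxy group sits directly on C2 through O4, and C2 has just one other neighbour, C7. C7 carries a cyclobutyl group, H7 and one more hydrogen. The cyclobutyl group and the methyl on oxygen stand on both sides of the arrow in the same form.

As drawn, from left to right, this step is a 1,2-shift of hydrogen in a singlet carbene.

Which bonds have to change? Comparing the two sides, H7-C7 breaks and H7-C2 forms. In the same step C7-C2 rises to a double bond. In the product, C2 carries the former H7 and O4, and C7 keeps the cyclobutyl group and its other hydrogen.

How far does H7 have to move between the two carbons? Its starting bond has an H7-C7 distance of 1.11 Å at the reactant end of the path, and its new bond ends with an H7-C2 distance of 1.10 Å at the product end of the path. The saddle point between them has a single imaginary frequency of 1347i cm-1. There the migrating hydrogen stands with H7-C2 at 1.31 Å and H7-C7 at 1.36 Å at the transition state.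

How far has each of these two bonds changed by that point? In this account, bond orders are Wiberg bond orders in the IAO basis and charges are IAO charges, at B3LYP-D3(BJ)/def2-SVP. H7-C2 has covered 50% of the way to its product bond order at the transition state, and H7-C7 has covered 54% of the way to its product bond order. The two forming and breaking bonds have made 52% of their change in bond order on average.

What of the two bonds that C2 already has to its heavier neighbours? The optimised saddle point has C7-C2 with a bond order of 1.44, beside O4-C2 with a bond order of 1.14.

Which way does charge shift between the two carbons as the hydrogen crosses? The carbon that H7 leaves has a charge of -0.27 e on C7 at the reactant end of the path, and then a charge of -0.14 e on C7 at the transition state. The carbon that receives H7 has a charge of -0.06 e on C2 at the reactant end of the path, and then a charge of -0.15 e on C2 at the transition state.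

Where between reactant and product does this point lie, and does the path pass through any stop on the way? The transition state is central, and along the path the bonds change in one stage.

How high is the climb to it? Here energies are given in electronic energy at B3LYP-D3(BJ)/def2-TZVP//B3LYP-D3(BJ)/def2-SVP in the gas phase, unless something else is named, and a barrier is counted from the minimum at the reactant end of the path. The calculation arrives at a barrier in electronic energy above the minimum at the reactant end of the path at B3LYP-D3(BJ)/def2-TZVP//B3LYP-D3(BJ)/def2-SVP in the gas phase that comes to 21.5 kcal/mol.

And where does the step end? The path closes with a -42.0 kcal/mol reaction energy in electronic energy between the minima at the two ends of the path at B3LYP-D3(BJ)/def2-TZVP//B3LYP-D3(BJ)/def2-SVP in the gas phase.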